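The substrate carries a cyclobutane ring on a benzene ring, and the whole step as drawn is `c1c(Cc2[c:7](cc(c(c2)OC)OC)[CH:5]2CCC2)c(nc(N)n1)N.c12c(C(=O)[N:6](C2=O)[O:2])cccc1>>n1c(N)ncc(c1N)Cc1cc(c(OC)c[c:7]1[C:5]1CCC1)OC.O=C1[N:6](C(c2c1cccc2)=O)[OH:2]`. C5 is the ring carbon that bears H5, and it is bonded to C7 of the benzene ring. The carbon next to C7 carries a methylene link to a pyrimidine ring with two amino groups, and two methoxy groups sit on the benzene ring as well. In the phthalimide oxyl, O2 is the radical centre. It is bonded to N6, and N6 lies between two carbonyl groups.

Which bonds have to change? H5-O2 forms and C5-H5 breaks. In kind, the step is a hydrogen atom transfer to the phthalimide N-oxyl radical.

How hard should this hydrogen be to remove? The forecaster was shown the drawings, the changing bonds, the method and the questions, but no number. The forecaster reasoned that flattening C5 should cost energy in the four-membered ring. It thought that the arylmethyl group at the ortho position would hamper benzylic delocalisation. It concluded that the breaking and forming bonds should be about equal in strength. It reasoned that the barrier should carry a further penalty because some binding between the partners would be lost at the hydrogen on C5.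

A transfer with so little driving force was expected to have a central transition state. The forecaster reasoned that H5-O2 would be a little shorter than C5-H5 there because an oxygen-hydrogen bond would be the shorter one at equilibrium.

How long are the two bonds to H5 at the transition state? The optimised structure has 1.31 Å for H5-O2 and 1.27 Å for C5-H5 at the transition state. The forecast of 1.21 Å for H5-O2 turned out 0.10 Å too short. The guess of 1.30 Å for C5-H5 lay 0.03 Å too long. Beside these stand C5-H5 measuring 1.10 Å at the reactant end of the path and H5-O2 measuring 0.98 Å in the path's last minimum.

What of the bonds next to the moving hydrogen? On the substrate side the calculation gives C7-C5 measuring 1.51 Å at the start of the path, C7-C5 measuring 1.46 Å at the transition state and C7-C5 measuring 1.40 Å at the path's end. On the oxyl side there are N6-O2 measuring 1.25 Å at the reactant end, N6-O2 measuring 1.32 Å in the transition structure and N6-O2 measuring 1.36 Å at the path's end.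

How large is the barrier? Here the scale is gas-phase electronic energy, from the two partners' complex. The source of energies and coordinates is the neural network potential OrbMol v2. The potential approximates ωB97M-V with def2-TZVPD. A small network taught on similar steps at the potential's target DFT level corrected each electronic energy. The step has an 18.5 kcal/mol barrier. The blind guess of 16.0 kcal/mol for the barrier proved 2.5 kcal/mol too low. The barrier is counted from one arrangement and conformer of the partners, and a lower one is not ruled out.

Where does the step end? On the product side the computation yields a reaction energy of 2.8 kcal/mol between the minima at either end, the products lying together as one complex. Zero-point energy is not part of the electronic energies, and a hydrogen moves in this step. A hydrogen bond that is not drawn joins a hydrogen on nitrogen that stays on its atom to a carbonyl oxygen (two bonds from N6) at all three points.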